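`Cc1ccc(/[CH:4]=[CH:6]/[CH2:1][B:9](C)C)cc1`

A: Boron, labelled B9, carries two methyl groups and is bonded to C1, a methylene end. C4 bears a benzene ring with a para methyl group, and C6 joins C4 to C1. The step as drawn is `Cc1ccc(/[CH:4]=[CH:6]/[CH2:1][B:9](C)C)cc1>>Cc1ccc([C@H:4]([B:9](C)C)[CH:6]=[CH2:1])cc1`.

B: Which bonds change?

A: B9-C1 breaks and B9-C4 forms. C1-C6 rises to a double bond, and C4-C6 drops to a single bond. The step drawn here, read from left to right, is a 1,3-borotropic shift of an allylboron compound.

B: What would one expect from the structures alone?

A: The forecaster reasoned that the vacant boron orbital would overlap the pi system along the path. The forecaster thought that this overlap would keep the barrier down. The forecaster argued that the transition state would pay part of the lost conjugation with the ring. It reasoned that some of the cost of the uphill direction should also appear in the barrier.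

B: And the reaction energy?

A: The forecaster judged that the lost conjugation of the aryl alkene should outweigh any gain at the benzylic boron centre. It assumed that a secondary carbon-boron bond would be no stronger than a primary one. The forecaster concluded that the step would cost energy.

B: How high is the climb?

A: The level is ωB97M-V/def2-TZVP//B3LYP-D3(BJ)/def2-SVP in the gas phase and the energies are given in electronic energy, unless something else is named; a barrier is counted from the reactant at its lowest located minimum. The calculation finds a 13.1 kcal/mol barrier in electronic energy above the reactant at its lowest located minimum at ωB97M-V/def2-TZVP//B3LYP-D3(BJ)/def2-SVP in the gas phase. The blind forecast of 16.0 kcal/mol for the barrier in electronic energy above the reactant at its lowest located minimum at ωB97M-V/def2-TZVP//B3LYP-D3(BJ)/def2-SVP in the gas phase lies 2.9 kcal/mol over the calculated value.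

B: What comes with zero-point energy?

A: Zero-point energy is the vibrational energy that a molecule keeps even in its lowest state. With it comes a 13.8 kcal/mol barrier in electronic energy with zero-point energy above the reactant at its lowest located minimum at ωB97M-V/def2-TZVP//B3LYP-D3(BJ)/def2-SVP in the gas phase.

B: And the thermal terms?

A: Enthalpy brings a 12.8 kcal/mol barrier in enthalpy above the reactant at its lowest located minimum at ωB97M-V/def2-TZVP//B3LYP-D3(BJ)/def2-SVP in the gas phase. The free energy gives a 17.2 kcal/mol barrier in free energy (harmonic, 1 atm) above the reactant at its lowest located minimum at ωB97M-V/def2-TZVP//B3LYP-D3(BJ)/def2-SVP in the gas phase.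

B: The low modes?

A: Their treatment yields a 15.6 kcal/mol barrier in free energy (low modes after Grimme, 1 atm) above the reactant at its lowest located minimum at ωB97M-V/def2-TZVP//B3LYP-D3(BJ)/def2-SVP in the gas phase.

B: The standard state?

A: The other standard state has a 17.2 kcal/mol barrier in free energy (harmonic, 1 M) above the reactant at its lowest located minimum at ωB97M-V/def2-TZVP//B3LYP-D3(BJ)/def2-SVP in the gas phase and a 15.6 kcal/mol barrier in free energy (low modes after Grimme, 1 M) above the reactant at its lowest located minimum at ωB97M-V/def2-TZVP//B3LYP-D3(BJ)/def2-SVP in the gas phase.

B: What do other functionals give on the same geometries?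

A: On the geometries optimised at B3LYP-D3(BJ)/def2-SVP, the saddle point's and those of the minima on both sides, the barrier in electronic energy above the reactant at its lowest located minimum in the gas phase comes to 16.4 kcal/mol at B3LYP-D3(BJ)/def2-SVP, 12.1 kcal/mol at M06-2X/def2-TZVP, 11.3 kcal/mol at PBE0-D3(BJ)/def2-SVP and 13.1 kcal/mol at ωB97M-V/def2-TZVP.

B: Measured against the geometry's own level?

A: Going from B3LYP-D3(BJ)/def2-SVP to M06-2X/def2-TZVP//B3LYP-D3(BJ)/def2-SVP, in electronic energy in the gas phase, lowers the barrier, counted from the reactant at its lowest located minimum, by 4.2 kcal/mol. Likewise, going from B3LYP-D3(BJ)/def2-SVP to PBE0-D3(BJ)/def2-SVP//B3LYP-D3(BJ)/def2-SVP, in electronic energy in the gas phase, lowers the barrier, counted from the reactant at its lowest located minimum, by 5.1 kcal/mol.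

B: And a solvent continuum?

A: For acetonitrile, going from the gas phase to a conductor-like polarizable continuum model of acetonitrile at B3LYP-D3(BJ)/def2-SVP, in electronic energy, moves the barrier, counted from the reactant at its lowest located minimum, by 0.6 kcal/mol, which counts as about the same, and going from the gas phase to the SMD (solvation model based on density) continuum model of acetonitrile at B3LYP-D3(BJ)/def2-SVP, in electronic energy, moves the barrier, counted from the reactant at its lowest located minimum, by 0.5 kcal/mol, which counts as about the same. For toluene, going from the gas phase to a conductor-like polarizable continuum model of toluene at B3LYP-D3(BJ)/def2-SVP, in electronic energy, moves the barrier, counted from the reactant at its lowest located minimum, by 0.3 kcal/mol, which counts as about the same, and going from the gas phase to the SMD (solvation model based on density) continuum model of toluene at B3LYP-D3(BJ)/def2-SVP, in electronic energy, moves the barrier, counted from the reactant at its lowest located minimum, by 0.1 kcal/mol, which counts as about the same.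

B: Where does the step end?

A: The step has a 4.0 kcal/mol reaction energy in electronic energy between the minima at the two ends of the path at ωB97M-V/def2-TZVP//B3LYP-D3(BJ)/def2-SVP in the gas phase. The path shows a 6.0 kcal/mol reaction energy in electronic energy between the minima at the two ends of the path at B3LYP-D3(BJ)/def2-SVP in the gas phase. The two sides have a 4.0 kcal/mol reaction energy in electronic energy between the separate, relaxed molecules of the two sides at ωB97M-V/def2-TZVP//B3LYP-D3(BJ)/def2-SVP in the gas phase. The blind forecast of 4.0 kcal/mol for the reaction energy in electronic energy between the separate, relaxed molecules of the two sides at ωB97M-V/def2-TZVP//B3LYP-D3(BJ)/def2-SVP in the gas phase is exactly the calculated value and counts as a hit.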